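Look at the groups at the reacting atoms in `C[C@H:5](C=O)[CH2:1][N+:2](C)(C)[O-:8]>>C[C:5](C=O)=[CH2:1].C[N:2](C)[OH:8]`. C5 carries a formyl group, a methyl group and H5, and C1 is a methylene carbon between C5 and N2. N2 has two methyl groups and a formal positive charge, and O8 on it has a formal negative charge. The step drawn here, read from left to right, is a Cope elimination. What are the molecules? On the left you have one, `C[C@H:5](C=O)[CH2:1][N+:2](C)(C)[O-:8]`, an amine oxide with an aldehyde group. On the right you have two: `[CH2:1]=[C:5](C)C=O`, an unsaturated aldehyde, and `C[N:2](C)[OH:8]`, a hydroxylamine. Which bonds are gone? C1-N2 breaks, and H5-C5 breaks. Which bond is new? H5-O8 forms, which puts H5 on the oxygen that N2 still holds. C5-C1 rises to a double bond, and C1 is now a terminal methylene carbon. On the right, N2 and O8 carry no formal charge. C5 is drawn as a stereocentre on the left, and on the right you find no stereocentre there. The level is B3LYP-D3(BJ)/def2-SVP in the gas phase, for geometries and harmonic frequencies too; the class is one in which one molecule becomes two; both reaction energies are differences between the separate, relaxed molecules of the two sides, product side less reactant side. This step's reaction energy: 3.8 kcal/mol in electronic energy, -0.5 kcal/mol with zero-point energy; the correction is -4.3 kcal/mol. The correction is a change in zero-point energy, the energy that every vibration keeps even at absolute zero: one molecule ends as two, so some vibrations have turned into free motion, and the product side holds less zero-point energy. Taking every class together, over 8,144 computed steps in which one molecule becomes two, none larger than 24 non-hydrogen atoms, -3.8 kcal/mol is the median correction, and from -5.0 kcal/mol to -2.4 kcal/mol lie four in five; where no class is known, take 3.8 kcal/mol off the electronic reaction energy and keep a margin of 1.4 kcal/mol. In this class by itself 66 steps are counted: a median correction of -4.0 kcal/mol, with four in five from -4.3 kcal/mol to -3.6 kcal/mol; this step lies at the lower end of that range. The finer rule puts the reaction energy with zero-point energy of a further step of the class at its electronic reaction energy less 4.0 kcal/mol, margin 0.4 kcal/mol, that range's farthest reach from its median; the margins told here describe the correction's spread, not the reaction energy's accuracy. This step by the coarser rule: 0.0 kcal/mol, against -0.5 kcal/mol from the calculation, a gap of 0.5 kcal/mol, inside that rule's margin of 1.4 kcal/mol. The class's rule yields 3.8 kcal/mol less 4.0 kcal/mol, that is -0.2 kcal/mol, and leaves 0.3 kcal/mol to the computed -0.5 kcal/mol: inside the class's margin of 0.4 kcal/mol; of the two the class's rule lands nearer.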